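The forecaster had the drawn structures, the bonds that change, the level and the medium, and it had no number from the calculation. The step in front of it is `[cH:5]1[cH:10][n:11][n:1][cH:8][n:6]1.CCC[CH:7]=[CH2:3]>>CCC[C@@H:7]1[C@@H:8]2[N:1]=[N:11][C@@H:10]([CH:5]=[N:6]2)[CH2:3]1`. The step drawn here, read from left to right, is a Diels-Alder reaction of an azine with an alkene. Partner A is `[cH:5]1[cH:10][n:11][n:1][cH:8][n:6]1`, which bears N1, C5, N6, C8, C10 and N11, and partner B is `[CH2:3]=[CH:7]CCC`, which bears C3 and C7.

What can be read off the drawing? Partner A is a six-membered ring with N1 and N11 side by side and a third nitrogen, N6, set apart from them. C8 lies between N1 and N6, while C10 lies between N11 and C5. In partner B, C3 is the terminal carbon of the alkene and C7 carries the propyl group. Two bonds form, C10-C3 and C8-C7, and they join the two ring carbons that flank the pair of adjacent nitrogens. N11-N1 and C5-N6 are drawn as double bonds in the bicyclic product, so the two nitrogens stay joined as a bridge; the alkene bond C3-C7 drops from double to single.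

Which end of the alkene should arrive ahead of the other? The forecaster reasoned that C8 would be the most electron-poor ring carbon because two nitrogens flank it. It reasoned that C10 would be less so. It also expected the terminal carbon C3 to reach the ring first. C10-C3 should then be the shorter of the two forming bonds and C8-C7 the longer, because the substituted carbon C7 should lag.

What should the climb cost? The forecaster reasoned that the ring would have to give up its aromatic sextet. It also judged that the alkene would be only weakly nucleophilic. Both should add to the barrier of this pericyclic step.

Where on the path should the saddle point lie? The forecaster pictured a transition state midway along the path that would look like neither end.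

The energy comes next. The level is ωB97M-V/def2-TZVP//B3LYP-D3(BJ)/def2-SVP in the gas phase and the energies are given in electronic energy, unless something else is named; a barrier is counted from the complex of the two partners. The calculation gives a 23.1 kcal/mol barrier in electronic energy above the complex of the two partners at ωB97M-V/def2-TZVP//B3LYP-D3(BJ)/def2-SVP in the gas phase. The blind forecast of 27.0 kcal/mol for the barrier in electronic energy above the complex of the two partners at ωB97M-V/def2-TZVP//B3LYP-D3(BJ)/def2-SVP in the gas phase was 3.9 kcal/mol too high. The step as a whole carries a reaction energy in electronic energy between the minima at the two ends of the path at ωB97M-V/def2-TZVP//B3LYP-D3(BJ)/def2-SVP in the gas phase that comes to -16.0 kcal/mol.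

How long are the two new bonds at the top of the climb? The optimised structure has C10-C3 at 2.12 Å at the transition state. The forecast of 2.20 Å for C10-C3 was 0.08 Å too long, which counts as a hit. At the other end of the ring stands C8-C7 at 2.16 Å. The forecast of 2.40 Å for C8-C7 was 0.24 Å too long. Set side by side, C10-C3 at the transition state, 2.12 Å, is shorter than C8-C7, 2.16 Å. For scale, the path ends with C10-C3 at 1.56 Å at the product end of the path and C8-C7 at 1.57 Å.

Which pair of frontier orbitals lies closer? Partner A places the HOMO of partner A at -6.6 eV at B3LYP-D3(BJ)/def2-SVP and the LUMO of partner A at -2.3 eV at B3LYP-D3(BJ)/def2-SVP. Partner B places the HOMO of partner B at -7.0 eV at B3LYP-D3(BJ)/def2-SVP and the LUMO of partner B at 0.4 eV at B3LYP-D3(BJ)/def2-SVP. Across the pair, the gap from the HOMO of partner B to the LUMO of partner A at B3LYP-D3(BJ)/def2-SVP, 4.7 eV, is smaller than the gap from the HOMO of partner A to the LUMO of partner B at B3LYP-D3(BJ)/def2-SVP, 7.0 eV.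

Now the electrons in the bonds themselves. The bond orders are of Wiberg's kind, in the IAO basis and the charges are IAO charges, at B3LYP-D3(BJ)/def2-SVP. The two new bonds stand at a bond order of 0.41 for C10-C3 at the transition state and a bond order of 0.38 for C8-C7. Within the ring the calculation has a bond order of 1.63 for N11-N1 and a bond order of 1.63 for C5-N6. Other ring bonds show a bond order of 1.24 for C10-N11, a bond order of 1.22 for N1-C8 and a bond order of 1.20 for C5-C10. The bond of the alkene shows a bond order of 1.47 for C3-C7.

Does charge pass from one molecule to the other? Partner A has taken up 0.11 e of charge at the transition state, and partner B has given up 0.11 e of charge at the transition state.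

How far along is the whole change? Along the path the bonds change in one stage, and along the path C10-C3 and C8-C7 change together. C10-C3 has covered 43% of the way to its product bond order at the transition state, and C8-C7 has covered 40% of the way to its product bond order. The two forming bonds have made 42% of their change in bond order on average. The blind forecast that the transition state would be central holds: the saddle point is central.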